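Which bonds have to change in `c1c(Cl)cc([c:8](c1Cl)[O-:9])C(=O)c1cc(Cl)c([nH]1)Cl.[CH3:2][Br:7]>>Clc1c(cc([nH]1)C(c1cc(Cl)cc(Cl)[c:8]1[O:9][CH3:2])=O)Cl.[Br-:7]`? O9-C2 forms and C2-Br7 breaks. The drawing shows a halide displacement at carbon by an aryloxide.

What can the drawing alone tell us? In the reactants O9 carries the formal negative charge and is bonded to C8, and C8 stands between the ring carbon that bears the carbonyl group and a ring carbon that bears chlorine. C2 is bonded to Br7 and three hydrogens. In the products O9 is bonded to C2, and the formal negative charge stands on Br7. The drawing gives no height for the saddle point between these two sides. How high is it, in which kind of energy, and counted from where?

A number means nothing until its setting is named, and here that is the setting: gas-phase electronic energy, with barriers counted from the separate molecules, save where noted. Both energies and geometries were taken from OrbMol v2, which is a neural network potential.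

In this setting the step has a barrier that comes to 16.2 kcal/mol in electronic energy above the separated molecules. Is bare electronic energy the right kind to quote, though? The sceptic asks next for free energy. The treatment of low modes after Grimme gives each vibration an entropy between that of a harmonic oscillator and that of a free rotor, the softer the vibration, the closer to the rotor, while zero-point energy and enthalpy stay harmonic. In free energy (298 K and 1 atm, low modes treated after Grimme), the barrier counted from the separated molecules stands 13.4 kcal/mol above its value in electronic energy. The step then carries a barrier that comes to 29.6 kcal/mol in free energy above the isolated molecules. One starting conformer underlies the barrier.

One question remains open. Two partners offer two zeros, so do the separated molecules give the only fair count, or does the pair held in contact give another? From the two partners' complex the electronic barrier is 7.4 kcal/mol higher than from the separate molecules. Here this step carries a barrier that comes to 23.6 kcal/mol in electronic energy above the complex of the two partners. Beside it stands a barrier that comes to 25.9 kcal/mol in free energy above the two partners' complex. The potential mimics ωB97M-V/def2-TZVPD.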